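`COC/[N:6]=[C:9](\C)[O:8][C:5](C)=O>>COC[N:6]([C:9](C)=[O:8])[C:5](C)=O`

`C[C:5](=O)[O:8]/[C:9](C)=[N:6]/c1cccc(Cl)c1>>C[C:5](=O)[N:6](c1cccc(Cl)c1)[C:9](C)=[O:8]`

As drawn, from left to right, either reaction is a Mumm rearrangement.

What stays the same in the methoxymethyl member and the 3-chlorophenyl member is the reacting core. Each reactant is built around C9, which carries a methyl group, a double bond to N6 and a single bond to O8. O8 is bonded in turn to C5, the carbonyl carbon of an acetyl group. In both reactions N6-C5 forms and O8-C5 breaks. C9-O8 rises to a double bond, and C9-N6 drops to a single bond. The carbonyl oxygen and the methyl group on C5 stay in place.

One group is changed: the group on N6, an atom that gains a bond in the reaction. In the methoxymethyl member, N6 carries a methylene carbon, and that carbon carries an ether oxygen with a methyl group on it. In the 3-chlorophenyl member, N6 carries a carbon of a benzene ring, with the chlorine meta to that carbon. Each product is an imide. N6 now carries two acetyl groups, one through C5 and one through C9, with O8 as the carbonyl oxygen on C9. The third group on N6 is the one each member started with.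

The geometries come from the gas phase for both media; all barriers here are electronic energies from one level, B3LYP-D3(BJ)/def2-SVP; gaps of 1.0 kcal/mol or less are left uncalled; both members' barriers are counted from the reactant at its lowest located minimum. In the gas phase, the methoxymethyl member has a barrier of 16.4 kcal/mol and the 3-chlorophenyl member one of 17.7 kcal/mol: the methoxymethyl member has the lower barrier, by 1.3 kcal/mol. In a conductor-like polarizable continuum model of toluene one finds a barrier of 16.3 kcal/mol for the methoxymethyl member and of 17.3 kcal/mol for the 3-chlorophenyl member; with 1.0 kcal/mol between the two, the barriers are too close to call. From the gas phase to the conductor-like model of toluene the methoxymethyl member's barrier moves by -0.1 kcal/mol and the 3-chlorophenyl member's by -0.4 kcal/mol; the gap between the two, counted as the 3-chlorophenyl member's barrier less the methoxymethyl member's, changes from +1.3 kcal/mol to +1.0 kcal/mol, by 0.3 kcal/mol. Over 136 counted pairs, made of 109 reactions of this class, the same change of medium moves a barrier by 0.3 kcal/mol in the median and a pair's gap by 0.3 kcal/mol, sizes without sign; eight of ten gaps move by 0.5 kcal/mol or less; counted over the 70 pairs whose gap is called in the gas phase: the same order in the conductor-like model of toluene in 61, the other order in none, too close to call in 9; this pair is one of those counted. If a further pair of this class is in question, the estimate of the gap in the conductor-like model of toluene is the gap in the gas phase, to within 0.5 kcal/mol in eight cases of ten; a single barrier moves no further here than a gap: 0.3 kcal/mol in the median against 0.3 kcal/mol; the 0.5 kcal/mol comes from the spread of the gaps' moves and says nothing of the error of the continuum model. Worked on this pair: a move of 0.3 kcal/mol, within the allowance of 0.5 kcal/mol; the methoxymethyl member has the lower barrier in the gas phase; in the conductor-like model of toluene the two are too close to call.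

How often such an estimate holds was counted on some computed cases of the class; for further cases it may hold less often.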